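At the reactant end of the path stands `C=C[C@H](C)C([C:4]([O-])=[O:3])=[NH2+:9]`. An iminium nitrogen, N9, carries two hydrogens and a positive formal charge. On the neighbouring carbon sits a carboxylate group with a negative formal charge, and C4 is its carbon. One of the hydrogens on nitrogen is H9, and one of the carboxylate oxygens is O3.

The product is `[H]/[N:9]=C(\C(C)C=C)[C:4](=O)[OH:3]`, a neutral imine next to a carboxylic acid group. Reading one structure against the other, H9 has moved from nitrogen to oxygen. The bond O3-H9 forms. The bond N9-H9 breaks. The whole change is written `C=C[C@H](C)C([C:4]([O-])=[O:3])=[NH2+:9]>>[H]/[N:9]=C(\C(C)C=C)[C:4](=O)[OH:3]`.

Which atoms take part in the transfer? Counting from H9 through N9, the imine carbon, C4 and O3 and back to H9 gives five atoms, and the reacting atoms form a ring of this size at the transition state.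

Three things are open. How high is the climb that the proton has to make? Where on the path does the transition state lie? And does the path pause anywhere between the two ends?

Some conventions are needed for what comes next. On energies: unless something else is named, an energy here is an electronic energy at B3LYP-D3(BJ)/def2-SVP in the gas phase, and a barrier is counted from the minimum at the reactant end of the path. On the bonds: charges are IAO charges and bond orders are Wiberg bond orders in the IAO basis.

The place to look while the energy is still above the starting minimum is the pair of distances around H9. The calculation gives the following position of the proton between its two partners: 23% into the stretch of the path in which the bonds change, the electronic energy at B3LYP-D3(BJ)/def2-SVP in the gas phase stands at 0.6 kcal/mol above the minimum at the reactant end of the path; O3-H9 is 1.49 Å long (bond order 0.23), N9-H9 is 1.12 Å long (0.64).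

Where is the top of the path? According to the calculation, the transition state lies at 27% of the stretch of the path in which the bonds change. Measured on the bonds themselves, judged by how far the bond changes have come, the transition state is early.

How high is that top? The calculation gives a 0.7 kcal/mol barrier in electronic energy above the minimum at the reactant end of the path at B3LYP-D3(BJ)/def2-SVP in the gas phase. On the same geometries the second method gives a 1.7 kcal/mol barrier in electronic energy above the minimum at the reactant end of the path at ωB97M-V/def2-TZVP//B3LYP-D3(BJ)/def2-SVP in the gas phase.

How do the two bonds to H9 stand against each other at the top? In the calculation, O3-H9 and N9-H9 are about equally far along at the transition state.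

Does the proton rest anywhere on its way? By the calculated profile, the path runs in one stage.

What remains is the product side. The things to look at there are the distance of H9 from the nitrogen that it has left, the bond order that still links the two, and the energy against the starting minimum. Close to the end of the transfer the calculation places the proton as follows: 93% into the stretch of the path in which the bonds change, the electronic energy at B3LYP-D3(BJ)/def2-SVP in the gas phase stands at -11.6 kcal/mol above the minimum at the reactant end of the path; O3-H9 is 1.01 Å long (bond order 0.71), N9-H9 is 1.69 Å long (0.15).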